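In `C[C:5](N)=[O:8]` the carbonyl carbon C5 bears a methyl group, an amino group and the doubly bonded oxygen O8. In `C[CH2:6][N:2]=O` the methylene carbon C6 bears a methyl group and is joined to N2, the nitrogen of the nitroso group. The product `C[C:5](N)([O:8][CH2:6]C)[N:2]=O` holds all atoms of both molecules. Reading the drawn structures against one another shows what must happen. N2-C5 forms, C6-O8 forms, and C6-N2 breaks. C5-O8 drops to a single bond. The ethyl group thus passes from nitrogen to oxygen, while the nitroso nitrogen becomes attached to the former carbonyl carbon, which ends with four single bonds.

At the saddle point the reacting atoms N2, C5, O8 and C6 form a ring of four atoms. This structure, like the minima on both sides of it, was optimised at B3LYP-D3(BJ)/def2-SVP in the gas phase; the other levels considered are single points on those structures.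

Two questions are open. How high is the barrier of this exchange at the level of the optimisation? And what number does each of the other levels assign to this saddle point?

A convention is needed before any energy is quoted: what follows is electronic energy at B3LYP-D3(BJ)/def2-SVP in the gas phase wherever nothing else is named, with each barrier counted from the separated molecules. For the barriers, with the saddle point and the minima on both sides kept as optimised at B3LYP-D3(BJ)/def2-SVP, the barrier in electronic energy above the separated molecules in the gas phase comes to 58.5 kcal/mol at B3LYP-D3(BJ)/def2-SVP, 68.4 kcal/mol at M06-2X/def2-TZVP and 66.8 kcal/mol at ωB97M-V/def2-TZVP.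

What remains is the difference of each single-point level from the level of the geometry, taken in that order. For the one, set against B3LYP-D3(BJ)/def2-SVP, M06-2X/def2-TZVP//B3LYP-D3(BJ)/def2-SVP raises the barrier, counted from the separated molecules, by 9.9 kcal/mol, both in electronic energy in the gas phase. For the other, set against B3LYP-D3(BJ)/def2-SVP, ωB97M-V/def2-TZVP//B3LYP-D3(BJ)/def2-SVP raises the barrier, counted from the separated molecules, by 8.3 kcal/mol, both in electronic energy in the gas phase.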